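Note to self: read the drawing before touching any energy. The ring partner `CC[C:3]1=[CH:2][CH:9]=[CH:7]C1` has five ring atoms: C3, C2, C9, C7 and one methylene carbon. C3 carries the ethyl group and C7 carries only hydrogen, and both sit right beside that methylene. The other partner, `[CH:6]#[C:4]C(C)=O`, is a ketone alkyne: C4 carries the acetyl group and C6 carries only hydrogen.

The step as drawn: `CC[C:3]1=[CH:2][CH:9]=[CH:7]C1.CC(=O)[C:4]#[CH:6]>>CC[C@@:3]12C[C@@H:7]([CH:9]=[CH:2]1)[CH:6]=[C:4]2C(C)=O`. Two bonds form, C3-C4 and C7-C6. That ties the acetyl-bearing carbon to the ethyl-bearing carbon and leaves the methylene as a bridge between C3 and C7. In the ring, C3-C2 and C9-C7 drop to single bonds, and C2-C9 rises to a double bond. C4-C6 drops to a double bond. At the transition state the reacting atoms form a ring of six atoms.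

The step drawn here, read from left to right, is a Diels-Alder reaction with an alkyne as the dienophile.

Turning an acyl group about its bond to the alkyne carbon can give more than one saddle point, and only one of them is given here, so its barrier is not shown to be the lowest; in a check of twelve reactions of ester and ketone alkynes (b3lyp-d3bj with def2-svp, three starts each, one group turned) two or three were found, the next about as high as the lowest on ten.

From the structures alone, one would expect the ethyl group to raise the filled orbital of the diene and the ketone to lower the empty orbital of the alkyne. The forecaster reasoned that this pairing would favour the step. The forecaster reasoned that the five-membered ring would lock the diene in its reactive geometry. That lock should lower the barrier against open-chain dienes. An alkyne should be a poorer partner than the corresponding alkene because its linear carbons would have to bend. The acetyl group on C4 would come to stand beside the ethyl group on C3, which should add to the barrier.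

For the overall energy, the forecaster reasoned that swapping two pi bonds for two new sigma bonds would release energy. An alkyne should give a bigger release than an alkene, since a triple bond would become a double bond. Conjugation between the new double bond and the ketone should help. The bicyclic framework should give back some of the gain.

Time for energies: unless the sentence names something else, read every energy as electronic energy at ωB97M-V/def2-TZVP on geometries from B3LYP-D3(BJ)/def2-SVP in the gas phase and every barrier as measured from the separated molecules. The saddle point sits at a barrier that comes to 13.7 kcal/mol in electronic energy above the separated molecules at ωB97M-V/def2-TZVP//B3LYP-D3(BJ)/def2-SVP in the gas phase. The blind forecast of 15.0 kcal/mol for the barrier in electronic energy above the separated molecules at ωB97M-V/def2-TZVP//B3LYP-D3(BJ)/def2-SVP in the gas phase lies 1.3 kcal/mol over the calculated value and counts as a hit.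

The two partners also form a complex at the reactant end of the path, and that minimum is a starting point of its own. From that complex the climb comes out as a barrier that comes to 18.8 kcal/mol in electronic energy above the complex of the two partners at ωB97M-V/def2-TZVP//B3LYP-D3(BJ)/def2-SVP in the gas phase. Counted from the complex of the two partners the barrier in electronic energy at B3LYP-D3(BJ)/def2-SVP in the gas phase is 7.3 kcal/mol higher than counted from the separated molecules. The depth of the complex is no sharp number here: in a double-zeta basis close partners borrow each other's basis functions, and that lowers both the complex and the transition state by a few kcal/mol against the separated molecules.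

Now the level of theory, with the geometries left untouched. On the geometries optimised at B3LYP-D3(BJ)/def2-SVP, the saddle point's and those of the minima on both sides, the barrier in electronic energy above the separated molecules in the gas phase comes to 5.4 kcal/mol at B3LYP-D3(BJ)/def2-SVP, 8.3 kcal/mol at B3LYP-D3(BJ)/def2-TZVP, 11.5 kcal/mol at M06-2X/6-311+G(d,p), 5.9 kcal/mol at PBE0-D3(BJ)/def2-TZVP and 13.7 kcal/mol at ωB97M-V/def2-TZVP. Going from B3LYP-D3(BJ)/def2-SVP to B3LYP-D3(BJ)/def2-TZVP//B3LYP-D3(BJ)/def2-SVP, in electronic energy in the gas phase, raises the barrier, counted from the separated molecules, by 2.9 kcal/mol. Next, going from B3LYP-D3(BJ)/def2-SVP to M06-2X/6-311+G(d,p)//B3LYP-D3(BJ)/def2-SVP, in electronic energy in the gas phase, raises the barrier, counted from the separated molecules, by 6.1 kcal/mol. Lastly, going from B3LYP-D3(BJ)/def2-SVP to PBE0-D3(BJ)/def2-TZVP//B3LYP-D3(BJ)/def2-SVP, in electronic energy in the gas phase, moves the barrier, counted from the separated molecules, by 0.5 kcal/mol: the two values count as about the same.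

Solvent comes at the end of the list. Take acetonitrile: the barrier, counted from the separated molecules, moves by 0.3 kcal/mol on the way from the gas phase into a conductor-like polarizable continuum model of acetonitrile, at B3LYP-D3(BJ)/def2-SVP, in electronic energy: the two values count as about the same. The second model gives this: the barrier, counted from the separated molecules, moves by 0.5 kcal/mol on the way from the gas phase into the SMD (solvation model based on density) continuum model of acetonitrile, at B3LYP-D3(BJ)/def2-SVP, in electronic energy: the two values count as about the same. Then toluene: the barrier, counted from the separated molecules, moves by 0.0 kcal/mol on the way from the gas phase into a conductor-like polarizable continuum model of toluene, at B3LYP-D3(BJ)/def2-SVP, in electronic energy: the two values count as about the same. Its second model: the barrier, counted from the separated molecules, moves by 1.0 kcal/mol on the way from the gas phase into the SMD (solvation model based on density) continuum model of toluene, at B3LYP-D3(BJ)/def2-SVP, in electronic energy: the two values count as about the same.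

Where does the step lead? The path closes on a reaction energy that comes to -34.5 kcal/mol in electronic energy between the minima at the two ends of the path at ωB97M-V/def2-TZVP//B3LYP-D3(BJ)/def2-SVP in the gas phase. The geometry's own level has a reaction energy that comes to -32.6 kcal/mol in electronic energy between the minima at the two ends of the path at B3LYP-D3(BJ)/def2-SVP in the gas phase. The step shows a reaction energy that comes to -40.1 kcal/mol in electronic energy between the separate, relaxed molecules of the two sides at ωB97M-V/def2-TZVP//B3LYP-D3(BJ)/def2-SVP in the gas phase. The blind forecast of -40.0 kcal/mol for the reaction energy in electronic energy between the separate, relaxed molecules of the two sides at ωB97M-V/def2-TZVP//B3LYP-D3(BJ)/def2-SVP in the gas phase lies 0.1 kcal/mol over the calculated value and counts as a hit.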